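`C1N[C:4]1=[O:1].O=[CH2:5]`

Two bonds have to be made and one has to be broken: C4-H5 forms, C5-O1 forms, and C5-H5 breaks. The whole change is written `C1N[C:4]1=[O:1].O=[CH2:5]>>O=[CH:5][O:1][CH:4]1CN1`. The first reactant, `C1N[C:4]1=[O:1]`, is a ring of three atoms, built from a methylene carbon, a nitrogen and the carbonyl carbon C4, which carries O1 outside the ring through a double bond. The second reactant, `O=[CH2:5]`, is a carbonyl compound whose carbon C5 bears H5. In the product `O=[CH:5][O:1][CH:4]1CN1` the small ring is still intact, O1 bridges C4 and C5, the former H5 stands on C4, and C5 keeps its own carbonyl oxygen. The bond C4-O1 drops to a single bond. The hydrogen H5 thus passes from C5 to C4 while O1 takes the place that it vacates on C5.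

At the saddle point the reacting atoms C4, O1, C5 and H5 form a ring of four atoms. The saddle point and the minima on both sides of it were optimised at B3LYP-D3(BJ)/def2-SVP in the gas phase; every other level enters as a single point on those geometries.

How high does this four-atom exchange stand above the two free molecules? How does the answer depend on the level that is asked? What share of it belongs to the dispersion term? One convention comes ahead of the energies: what follows is electronic energy at B3LYP-D3(BJ)/def2-SVP in the gas phase wherever nothing else is named, with each barrier counted from the separated molecules.

The dispersion term is taken up at the start, with the basis set left as it is: at B3LYP-D3(BJ)/def2-SVP, in electronic energy, the D3(BJ) dispersion term lowers the barrier, counted from the separated molecules, by 2.7 kcal/mol. Next comes a change of both the density functional and the basis set, where going from B3LYP-D3(BJ)/def2-SVP to M06-2X/def2-TZVP//B3LYP-D3(BJ)/def2-SVP, in electronic energy in the gas phase, raises the barrier, counted from the separated molecules, by 3.5 kcal/mol. For the remaining level, going from B3LYP-D3(BJ)/def2-SVP to ωB97M-V/def2-TZVP//B3LYP-D3(BJ)/def2-SVP, in electronic energy in the gas phase, raises the barrier, counted from the separated molecules, by 3.0 kcal/mol.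

The barriers themselves are set out in the same order of levels. For the step as optimised, the calculation finds a barrier of 40.4 kcal/mol in electronic energy above the separated molecules at B3LYP-D3(BJ)/def2-SVP in the gas phase. With the dispersion term left out, the computed value is a barrier of 43.1 kcal/mol in electronic energy above the separated molecules at B3LYP/def2-SVP//B3LYP-D3(BJ)/def2-SVP in the gas phase. The third level yields a barrier of 43.9 kcal/mol in electronic energy above the separated molecules at M06-2X/def2-TZVP//B3LYP-D3(BJ)/def2-SVP in the gas phase. The fourth level assigns the same saddle point a barrier of 43.4 kcal/mol in electronic energy above the separated molecules at ωB97M-V/def2-TZVP//B3LYP-D3(BJ)/def2-SVP in the gas phase.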